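`C[C:13](=[CH2:12])[CH2:6][O:5][c:1]1[cH:10][cH:11][cH:2][cH:7][cH:9]1`

The bonds change in a ring of six atoms: O5, C6, C13, C12, C10 and C1. In the starting ether `C[C:13](=[CH2:12])[CH2:6][O:5][c:1]1[cH:10][cH:11][cH:2][cH:7][cH:9]1` the oxygen O5 ties the benzene carbon C1 to the methylene C6, and C6 is joined to C13, which carries a methyl group and a double bond to the terminal methylene C12. C10 is the ring carbon next to C1. In the product `C[C:13]([CH2:12][C@@H:10]1[C:1](=[O:5])[CH:9]=[CH:7][CH:2]=[CH:11]1)=[CH2:6]` the side chain hangs from C10 by way of C12. So C10-C12 forms and O5-C6 breaks. Along with that, C1-O5 rises to a double bond, giving a ketone. C6-C13 rises to a double bond, and C13-C12 drops to a single bond. The benzene ring ends up drawn as a cyclohexadienone, with C10 now a carbon bearing four single bonds. At the saddle point the six reacting atoms form a ring in a chair shape.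

How high is the climb to that chair, and how does the number move when the same structures are handed to another method? A word on conventions comes before any energy: what follows is electronic energy at B3LYP-D3(BJ)/def2-SVP in the gas phase wherever nothing else is named, with each barrier counted from the reactant at its lowest located minimum. For the climb the calculation gives a barrier of 35.8 kcal/mol in electronic energy above the reactant at its lowest located minimum at B3LYP-D3(BJ)/def2-SVP in the gas phase. For the change from ether to dienone it gives a reaction energy of 11.6 kcal/mol in electronic energy between the separate, relaxed molecules of the two sides at B3LYP-D3(BJ)/def2-SVP in the gas phase.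

Now the other functionals, one after another. According to the calculation, going from B3LYP-D3(BJ)/def2-SVP to M06-2X/def2-SVP//B3LYP-D3(BJ)/def2-SVP, in electronic energy in the gas phase, raises the barrier, counted from the reactant at its lowest located minimum, by 9.5 kcal/mol. The dienone then comes out with a reaction energy of 14.4 kcal/mol in electronic energy between the separate, relaxed molecules of the two sides at M06-2X/def2-SVP//B3LYP-D3(BJ)/def2-SVP in the gas phase. Next in line, going from B3LYP-D3(BJ)/def2-SVP to PBE0-D3(BJ)/def2-TZVP//B3LYP-D3(BJ)/def2-SVP, in electronic energy in the gas phase, raises the barrier, counted from the reactant at its lowest located minimum, by 1.2 kcal/mol. Then comes a functional taken with two basis sets. With one of them, going from B3LYP-D3(BJ)/def2-SVP to ωB97M-V/def2-SVP//B3LYP-D3(BJ)/def2-SVP, in electronic energy in the gas phase, raises the barrier, counted from the reactant at its lowest located minimum, by 8.6 kcal/mol. With the other, going from B3LYP-D3(BJ)/def2-SVP to ωB97M-V/def2-TZVP//B3LYP-D3(BJ)/def2-SVP, in electronic energy in the gas phase, raises the barrier, counted from the reactant at its lowest located minimum, by 5.8 kcal/mol. For its relative, going from B3LYP-D3(BJ)/def2-SVP to ωB97X-D/def2-TZVP//B3LYP-D3(BJ)/def2-SVP, in electronic energy in the gas phase, raises the barrier, counted from the reactant at its lowest located minimum, by 5.7 kcal/mol. What does a chemist who quotes a barrier for this step have to choose from? Set side by side, on the geometries optimised at B3LYP-D3(BJ)/def2-SVP, the saddle point's and those of the minima on both sides, the barrier in electronic energy above the reactant at its lowest located minimum in the gas phase comes to 45.2 kcal/mol at M06-2X/def2-SVP, 37.0 kcal/mol at PBE0-D3(BJ)/def2-TZVP, 44.3 kcal/mol at ωB97M-V/def2-SVP, 41.5 kcal/mol at ωB97M-V/def2-TZVP, 41.5 kcal/mol at ωB97X-D/def2-TZVP and 35.8 kcal/mol at B3LYP-D3(BJ)/def2-SVP.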